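How high is the barrier of this reaction, and how far does the number differ from one surrounding to another?

Start with the groups, and take them from the reaction as drawn: `C[N-:3][N+:8]#[C:7]C(F)(F)F.C[C:1]#[C:5]Br>>C[n:3]1[n:8][c:7](C(F)(F)F)[c:5](Br)[c:1]1C`. In one partner, `C[N-:3][N+:8]#[C:7]C(F)(F)F`, three heavy atoms form a chain: N3, N8 and C7. N3 carries a methyl group and a formal negative charge. N8, in the middle, carries a formal positive charge and has no substituent. C7 is joined to N8 by a triple bond and carries the trifluoromethyl group. The other partner, `C[C:1]#[C:5]Br`, has one triple bond, C1-C5, with a methyl group on C1 and a bromine atom on C5.

Now look at the ends. The chain has two ends, N3 and C7, and the triple bond has two ends, C1 and C5. Each end of the chain meets one end of the triple bond, so a ring can close. The labels tell us which end goes where: C7-C5 forms, and N3-C1 forms. The carbon with the trifluoromethyl group is joined to the carbon with the bromine atom, and the nitrogen with its methyl group is joined to the carbon with its methyl group. Two bonds form in the same step, and at the transition state the reacting atoms form a ring of five atoms.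

The product is `C[c:1]1[c:5](Br)[c:7](C(F)(F)F)[n:8][n:3]1C`, a five-membered ring that reads around as N3, N8, C7, C5, C1. Its two methyl groups stand on the neighbouring atoms N3 and C1, the bromine atom stands on C5 between C1 and C7, and the trifluoromethyl group stands on C7 next to N8. Neither C7-N8 nor C5-C1 is drawn as a triple bond there.

Each number in a solvent rests on single points at the gas-phase geometries, in electronic energy at B3LYP-D3(BJ)/def2-SVP, and is set against the gas phase; the barrier is counted from the complex of the two partners; up to 0.5 kcal/mol counts as about the same. The calculation gives this step a barrier of 12.5 kcal/mol in the gas phase. The trifluoromethyl group stays on C7 and the bromine atom stays on C5 throughout the step. For acetonitrile, the conductor-like model raises the barrier by 0.7 kcal/mol; SMD raises it by 0.7 kcal/mol. For toluene, the conductor-like model raises the barrier by 0.4 kcal/mol; SMD raises it by 0.4 kcal/mol: both count as about the same as in the gas phase. The methyl groups likewise stay on N3 and C1 throughout the step. Between the two solvents in the conductor-like model the barrier differs by 0.3 kcal/mol, which counts as about the same. Charges are IAO charges. The labelled atoms as drawn are N3, N8, C7, C5 and C1: the new bonds C7-C5 and N3-C1 form at them, and the bonds N8-N3, C7-N8 and C5-C1 change their order in the same step. Signs aside, the labelled atoms bear 0.17 e less charge at the transition state than at the reactant end of the path. Take 100 steps computed alike whose labelled atoms bear over 0.10 e less charge, signs aside, at the transition state: acetonitrile in the conductor-like model lowers the barrier in 31 of them, leaves it about the same in 36 and raises it in 33; this step is among the 33 with the higher barrier; in SMD acetonitrile raises this step's barrier.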